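A: Take `C[C:4]1(C)[C:1](=O)[O:9][C@H:3]1c1ncco1`. One way apart breaks C4-C3 and O9-C1. On that path C4-C1 rises to a double bond, and C3-O9 rises to a double bond. Drawn whole, it reads `C[C:4]1(C)[C:1](=O)[O:9][C@H:3]1c1ncco1>>C[C:4](C)=[C:1]=O.c1coc([CH:3]=[O:9])n1`.

B: And the other way?

A: The opposite pairing. This path breaks C4-C1 and C3-O9. Here C4-C3 rises to a double bond, and O9-C1 rises to a double bond. Drawn whole, it reads `C[C:4]1(C)[C:1](=O)[O:9][C@H:3]1c1ncco1>>C[C:4](C)=[CH:3]c1ncco1.O=[C:1]=[O:9]`.

B: Where do the atoms end up?

A: C4 carries the two methyl groups, C1 the carbonyl oxygen, and C3 a hydrogen and the other ring. On the first path C4 and C1 end up in the ketene, while C3 and O9 become the aldehyde group on the other ring. On the second path C1 and O9 leave as carbon dioxide, while C4 and C3 end up in the alkene.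

B: One starting structure, then, and two pairings of the same four bonds. What is open?

A: Three questions. How far have the breaking bonds come at each transition state? How high is each barrier? And what at the transition states goes along with the barrier?

B: Begin with the ketene path. How far have its breaking bonds come?

A: A word on terms: by bond order is meant the Wiberg bond order in the IAO basis, by charge the IAO charge, at B3LYP-D3(BJ)/def2-SVP. In the calculation, on average the two breaking bonds stand at 67% of their change in bond order at the transition state of the loss of a ketene path, and the transition state of the loss of a ketene path is late.

B: And the carbon dioxide path?

A: For that path, on average the two breaking bonds stand at 57% of their change in bond order at the transition state of the loss of carbon dioxide path, and the transition state of the loss of carbon dioxide path is central.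

B: Which of its two breaking bonds has moved further?

A: C3-O9 is further along than C4-C1 at the transition state of the loss of carbon dioxide path.

B: How evenly do the two breaking bonds move on each path?

A: The synchronicity at the transition state of the loss of carbon dioxide path, 0.58, is smaller than that at the transition state of the loss of a ketene path, 0.90.

B: Now the energies. How high is each barrier?

A: The convention comes with them: barriers are counted from the reactant at its lowest located minimum; unless something else is named they are given in electronic energy, in the gas phase, at ωB97M-V/def2-TZVP//B3LYP-D3(BJ)/def2-SVP. Computed side by side, going from the loss of carbon dioxide path to the loss of a ketene path raises the barrier in electronic energy above the reactant at its lowest located minimum at ωB97M-V/def2-TZVP//B3LYP-D3(BJ)/def2-SVP in the gas phase by 20.8 kcal/mol, from 42.7 kcal/mol to 63.5 kcal/mol.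

B: And the verdict between the two?

A: The loss of carbon dioxide path is favoured over the loss of a ketene path, of the paths computed.

B: What about the two product sides, each as separate molecules?

A: For those, the reaction energy in electronic energy between the separate, relaxed molecules of the two sides at ωB97M-V/def2-TZVP//B3LYP-D3(BJ)/def2-SVP in the gas phase on the loss of a ketene path, 36.8 kcal/mol, is higher than that on the loss of carbon dioxide path, -14.0 kcal/mol.

B: Back to the transition states. How is charge spread over the four ring atoms?

A: Start with the two carbons C4 and C3: the charge on C4 at the transition state of the loss of a ketene path, -0.10 e, is more negative than that at the transition state of the loss of carbon dioxide path, -0.04 e, and the charge on C3 at the transition state of the loss of a ketene path, 0.19 e, is more positive than that at the transition state of the loss of carbon dioxide path, 0.04 e. At the carbonyl carbon, the charge on C1 at the transition state of the loss of a ketene path, 0.43 e, is more negative than that at the transition state of the loss of carbon dioxide path, 0.56 e. At the ring oxygen, the charge on O9 at the transition state of the loss of a ketene path, -0.42 e, is more positive than that at the transition state of the loss of carbon dioxide path, -0.52 e.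

B: Does the charge on O9 at the transition state go along with the barrier?

A: In this pair the lower barrier in electronic energy above the reactant at its lowest located minimum at ωB97M-V/def2-TZVP//B3LYP-D3(BJ)/def2-SVP in the gas phase goes with the more negative charge on O9 at the transition state.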